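`Brc1ccc(-c2cn[c:2]([N:7]=[N+:5]=[N-:9])[n:6]c2)cc1`

N6-N9 has to be made in `Brc1ccc(-c2cn[c:2]([N:7]=[N+:5]=[N-:9])[n:6]c2)cc1>>Brc1ccc(-c2cn[c:2]3[n:7][n:5][n:9][n:6]3c2)cc1`, and no bond has to be broken outright; C2-N7 and N5-N9 stand as connections on both sides of the arrow. The step drawn here, read from left to right, is an azide-tetrazole ring closure. Take nothing on trust, then, and begin with what the drawing itself allows. C2 carries the azide chain through N7, and the chain runs on through N5 to N9. N5 bears the formal positive charge and N9 the formal negative one. N6 is a ring nitrogen bonded to C2, and N9 is the terminal atom of the chain; N6-N9 joins the two. On the right of the arrow the drawing carries no formal charge, and a five-membered ring shares an edge with the six-membered ring. C2, N7, N5, N9 and N6 are the atoms of that new ring. The bromophenyl group keeps its place on the six-membered ring on both sides, and none of its bonds stands among those that change.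

The path itself stands outside the drawing. Does it pause anywhere between azide and ring? The path runs in one stage. A sceptic asks for the terms of any energy before reading one. The level is B3LYP-D3(BJ)/def2-SVP in the gas phase and the energies are given in electronic energy, unless something else is named; a barrier is counted from the minimum at the reactant end of the path. Bond orders need a definition too: the bond orders are of Wiberg's kind, in the IAO basis.

Now to N6 and N9 themselves. Where does the transition state lie? The transition state comes at 49% of the stretch of the path in which the bonds change. How close do N6 and N9 stand at that place? At 49% of the stretch of the path in which the bonds change the electronic energy at B3LYP-D3(BJ)/def2-SVP in the gas phase is 25.0 kcal/mol above the minimum at the reactant end of the path, with N6-N9 at 1.93 Å (bond order 0.48). How tall is that pass? The pass comes out as a 25.0 kcal/mol barrier in electronic energy above the minimum at the reactant end of the path at B3LYP-D3(BJ)/def2-SVP in the gas phase. Beside it stands a 24.2 kcal/mol barrier in electronic energy above the minimum at the reactant end of the path at ωB97M-V/def2-TZVP//B3LYP-D3(BJ)/def2-SVP in the gas phase. And where on the path does N6-N9 reach the midpoint of its change? N6-N9 reaches half of its change at 59% of the stretch of the path in which the bonds change. Is the transition state early or late, judged that way? Judged by how far the bond changes have come, the transition state is early.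

And what of N6-N9 beyond the pass? At 76% of the stretch of the path in which the bonds change the electronic energy at B3LYP-D3(BJ)/def2-SVP in the gas phase is 20.4 kcal/mol above the minimum at the reactant end of the path, with N6-N9 at 1.65 Å (bond order 0.83). Take care: the point at 76% of that stretch is not the path's end: its energy stands 13.9 kcal/mol above the minimum at the product end of the path. The calculation gives a reaction energy in electronic energy between the minima at the two ends of the path at B3LYP-D3(BJ)/def2-SVP in the gas phase that comes to 6.5 kcal/mol.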